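Let us begin with what the forecaster has on the board: the structures, the bonds that change, the level and the medium. It has no number from the calculation, and so it has no energy and no distance to lean on. Here is the step as drawn: `C[Si](C)(C)Cc1cc[c:7]([N:4]=[N+:1]=[N-:9])[n:2]c1>>C[Si](C)(C)Cc1cc[c:7]2[n:4][n:1][n:9][n:2]2c1`.

The step drawn here, read from left to right, is an azide-tetrazole ring closure.

We read the drawing together first. The chain N4, N1, N9 hangs on C7, and C7 is bonded to the ring nitrogen N2. The bond N2-N9 forms, and it is the one bond on our list that forms. Nothing on the list breaks. On the right of the arrow the product carries a five-membered ring fused to the six-membered ring.

Now we follow the forecaster from those drawings. The forecaster pictured the azide chain held near N2 by the short tether through C7 and N4. It reasoned that the chain simply bends toward the ring nitrogen. The forecaster expected a barrier that is mostly electronic. That barrier should be set by the energy needed to bend the linear azide and to begin the new sigma bond. The forecaster reasoned that the new bond should still be long at the transition state. The saddle point should come once the azide has bent and the lone pair begins to overlap. It should come before much sigma bond is formed, and the stabilisation of the tetrazole ring should arrive later still. The forecaster concluded that the transition state should be early.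

We leave the forecast there and turn to the calculation. For energies we need one convention on the board: unless something else is named, an energy here is a free energy (harmonic, 1 atm) at PBE0-D3(BJ)/def2-TZVP on geometries from B3LYP-D3(BJ)/def2-SVP in the gas phase, and a barrier is counted from the minimum at the reactant end of the path.

How high is the pass? The calculation gives a barrier of 20.0 kcal/mol in free energy (harmonic, 1 atm) above the minimum at the reactant end of the path at PBE0-D3(BJ)/def2-TZVP//B3LYP-D3(BJ)/def2-SVP in the gas phase. The blind forecast of 22.0 kcal/mol for the barrier in free energy (harmonic, 1 atm) above the minimum at the reactant end of the path at PBE0-D3(BJ)/def2-TZVP//B3LYP-D3(BJ)/def2-SVP in the gas phase was 2.0 kcal/mol too high, which counts as a hit.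

What lies between the two ends? The path runs in one stage. For the whole step we write down a reaction energy of -3.0 kcal/mol in free energy (harmonic, 1 atm) between the minima at the two ends of the path at PBE0-D3(BJ)/def2-TZVP//B3LYP-D3(BJ)/def2-SVP in the gas phase.

What separates N2 and N9 at the saddle point? The optimised structure has an N2-N9 distance of 1.98 Å at the transition state. The forecast of 1.98 Å for N2-N9 was exactly right, which counts as a hit. At the other end of the path we have an N2-N9 distance of 1.35 Å at the product end of the path.

We need one definition for the next numbers: by bond order is meant the Wiberg bond order in the IAO basis, by charge the IAO charge, at B3LYP-D3(BJ)/def2-SVP.

Let us take the two atoms of the new contact in the reactant, where the calculation has N2 with a charge of -0.31 e at the reactant end of the path and N9 with a charge of -0.14 e. At the saddle point the same two atoms carry N2 with a charge of -0.18 e at the transition state and N9 with a charge of -0.08 e.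

Now we go to the three bonds on our list, where the saddle structure carries a bond order of 0.45 for N2-N9, a bond order of 1.17 for C7-N4 and a bond order of 2.08 for N1-N9. N2-N9 stands at 36% of its change in bond order. The blind forecast that the transition state would be early holds: the transition state is early.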